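`[CH:3]#[N+:8][O-:2].c1ccc([C:9](c2ncco2)=[O:7])cc1`

Look at what sits on the reacting atoms. One partner carries a lone hydrogen on C3. C3 is triple-bonded to N8, N8 bears the formal plus charge, and O2 on N8 bears the formal minus charge. And the other partner? Its carbonyl carbon C9 carries a phenyl ring and an oxazole ring, and O7 is the carbonyl oxygen. The oxazole ring is attached through its carbon between the ring nitrogen and the ring oxygen. Here is the step as drawn: `[CH:3]#[N+:8][O-:2].c1ccc([C:9](c2ncco2)=[O:7])cc1>>c1ccc([C@:9]2(c3ncco3)[O:2][N:8]=[CH:3][O:7]2)cc1`.

The step drawn here, read from left to right, is a 1,3-dipolar cycloaddition of a nitrile oxide to a carbonyl group.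

Which bonds must change? You can read that off the drawing. Two bonds form, C3-O7 and O2-C9. O7-C9 drops to a single bond, and C3-N8 is drawn triple on the left and double on the right. C9 keeps both of its rings and now holds O2 and O7.

At the saddle point the reacting atoms form a ring of five atoms. That saddle point and the minima on both sides were optimised at B3LYP-D3(BJ)/def2-SVP. Each other level you meet here is a single point on those geometries. How high is the barrier at the geometry's own level? What do the other two levels give for this saddle point?

What follows is electronic energy at B3LYP-D3(BJ)/def2-SVP in the gas phase, with each barrier counted from the separated molecules, wherever nothing else is named. The calculation puts this step at a barrier of 12.3 kcal/mol in electronic energy above the separated molecules at B3LYP-D3(BJ)/def2-SVP in the gas phase. Exchange the basis set and you have a barrier of 10.7 kcal/mol in electronic energy above the separated molecules at B3LYP-D3(BJ)/6-31G(d)//B3LYP-D3(BJ)/def2-SVP in the gas phase. Now exchange the functional as well, and this saddle point comes with a barrier of 16.2 kcal/mol in electronic energy above the separated molecules at M06-2X/6-31G(d)//B3LYP-D3(BJ)/def2-SVP in the gas phase.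

And the two ends of the step? Between reactants and product you find a reaction energy that comes to -23.5 kcal/mol in electronic energy between the separate, relaxed molecules of the two sides at B3LYP-D3(BJ)/def2-SVP in the gas phase. With the basis set exchanged, the entry is a reaction energy that comes to -27.9 kcal/mol in electronic energy between the separate, relaxed molecules of the two sides at B3LYP-D3(BJ)/6-31G(d)//B3LYP-D3(BJ)/def2-SVP in the gas phase. The third level gives a reaction energy that comes to -36.5 kcal/mol in electronic energy between the separate, relaxed molecules of the two sides at M06-2X/6-31G(d)//B3LYP-D3(BJ)/def2-SVP in the gas phase.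

How far does each barrier lie from the one at the geometry's own level? Take the levels in the same order. From B3LYP-D3(BJ)/def2-SVP to B3LYP-D3(BJ)/6-31G(d)//B3LYP-D3(BJ)/def2-SVP the barrier, counted from the separated molecules, falls by 1.6 kcal/mol; both barriers are in electronic energy in the gas phase. For the remaining level, from B3LYP-D3(BJ)/def2-SVP to M06-2X/6-31G(d)//B3LYP-D3(BJ)/def2-SVP the barrier, counted from the separated molecules, rises by 3.9 kcal/mol; both barriers are in electronic energy in the gas phase.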